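A: Take `C[C:7](=O)[CH:5](N)/[N:1]=[CH:2]\C>>C[C:7](=O)[CH:2](C)/[N:1]=[CH:5]\N`. C7-C2 has to form and C5-C7 has to break, so the carbonyl carbon C7 leaves C5 and ends up on C2.

B: And the nitrogen between those two carbons?

A: N1 stays bonded to both. C5-N1 rises to a double bond and C2-N1 drops to a single bond. C5 keeps its amino group and C2 keeps its methyl group.

B: What is the shape of the saddle point, and at which level was it found?

A: At the saddle point the reacting atoms C7, C5, N1 and C2 form a ring of four atoms. That saddle point and the minima on both sides were optimised at B3LYP-D3(BJ)/def2-SVP. Every other level here is a single point on those geometries.

B: Then what is open? How high is the barrier at the level of the geometries, what do the other two levels give, and how far does each differ from the level of the geometries?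

A: For the energies, the level is B3LYP-D3(BJ)/def2-SVP in the gas phase and the energies are given in electronic energy, unless something else is named; a barrier is counted from the minimum at the reactant end of the path. The calculation gives a 59.3 kcal/mol barrier in electronic energy above the minimum at the reactant end of the path at B3LYP-D3(BJ)/def2-SVP in the gas phase.

B: And the single points?

A: The first single point yields a 62.6 kcal/mol barrier in electronic energy above the minimum at the reactant end of the path at M06-2X/def2-TZVP//B3LYP-D3(BJ)/def2-SVP in the gas phase. The second single point yields a 65.8 kcal/mol barrier in electronic energy above the minimum at the reactant end of the path at ωB97M-V/def2-TZVP//B3LYP-D3(BJ)/def2-SVP in the gas phase.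

B: Now the reaction energies, in the same order of levels.

A: The geometries' own level has a reaction energy in electronic energy between the minima at the two ends of the path at B3LYP-D3(BJ)/def2-SVP in the gas phase that comes to -13.8 kcal/mol. Next stands a reaction energy in electronic energy between the minima at the two ends of the path at M06-2X/def2-TZVP//B3LYP-D3(BJ)/def2-SVP in the gas phase that comes to -12.3 kcal/mol. The third entry is a reaction energy in electronic energy between the minima at the two ends of the path at ωB97M-V/def2-TZVP//B3LYP-D3(BJ)/def2-SVP in the gas phase that comes to -12.0 kcal/mol.

B: And the shifts of the barrier against the level of the geometries?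

A: In electronic energy in the gas phase, the change from B3LYP-D3(BJ)/def2-SVP to M06-2X/def2-TZVP//B3LYP-D3(BJ)/def2-SVP raises the barrier, counted from the minimum at the reactant end of the path, by 3.2 kcal/mol. For the second single point, in electronic energy in the gas phase, the change from B3LYP-D3(BJ)/def2-SVP to ωB97M-V/def2-TZVP//B3LYP-D3(BJ)/def2-SVP raises the barrier, counted from the minimum at the reactant end of the path, by 6.5 kcal/mol.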